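Read from the drawn structures, the reactant `[H]/N=[C:2](\N)[NH:6][C:1](N)=[C:9]=C` holds two units joined through one nitrogen. C2 is the carbon of a guanidine unit: it bears an imino nitrogen, an amino group and N6. N6 carries one hydrogen and is also bonded to C1. C1 bears an amino group of its own and is doubly bonded to C9, and C9 is doubly bonded to a terminal methylene carbon, so C9 is the middle carbon of an allene. In the product `[H]/N=[C:2](\N)[C:9](=C)/[C:1](N)=[N:6]/[H]` the carbon C2 keeps its imino and amino groups and is attached to C9.

Setting the two drawings side by side gives the list of changes. C2-N6 breaks. C2-C9 forms. C1-C9 drops to a single bond, and C1-N6 rises to a double bond. The methylene group on C9 is drawn unchanged on both sides. The four reacting atoms C2, N6, C1 and C9 make up a ring of four atoms at the transition state, so the step amounts to a shift of C2 from one terminus of a three-atom unit to the other.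

What would one expect of such a saddle point from the structures alone? The forecaster reasoned that a four-membered arrangement should be costly in geometry and that a shift of a carbon across three atoms should be electronically unfavourable, so that the barrier should be high. It reasoned further that C2 could bear positive charge well with its nitrogen substituents, while the fragment of N6, C1 and C9 could hold negative charge spread over N6 and C9. The forecaster pictured the transition state as something like a tight ion pair. The bond from C2 to N6 was expected to have let go to a great extent, while the new bond to C9 was expected to have formed only slightly. The forecaster thought that both distances should therefore be stretched, and that the contact to C9 should be the longer of the two. It reasoned that the charge stabilisation from the amino groups would offset only part of the cost of the ring.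

The geometry comes next. The calculation gives 1.56 Å for C2-N6 and 1.87 Å for C2-C9 at the transition state. On the breaking bond: the forecast of 2.00 Å for C2-N6 came out 0.44 Å too long. On the forming bond: the forecast of 2.20 Å for C2-C9 came out 0.33 Å too long.

Distances of two different kinds of bond say nothing directly about how far each has changed, and bond orders are the tool for that; by bond order is meant the Wiberg bond order in the IAO basis, by charge the IAO charge, at B3LYP-D3(BJ)/def2-SVP on the data set's geometries. The calculation gives a C2-N6 bond order of 0.77 at the transition state and a C2-C9 bond order of 0.54. On how far each has come: C2-N6 has made 31% of its change in bond order, and C2-C9 has made 53% of its change in bond order. On the two changing bonds: the blind forecast that C2-N6 would be further along than C2-C9 at the transition state does not hold: at the transition state, C2-C9 is further along than C2-N6. The two bonds that only change in order show a C1-C9 bond order of 1.17 at the transition state and a C1-N6 bond order of 1.37. Where does the saddle point stand between the two sides? On the average, the two forming and breaking bonds have made 42% of their change in bond order on average, and the saddle point is central.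

How is charge spread over the migrating carbon and its two partners? The calculation puts 0.34 e on C2 at the transition state, -0.32 e on N6 and -0.17 e on C9.

The energies remain, and a word on conventions belongs here: the level is B3LYP-D3/TZVP in the gas phase and the energies are given in electronic energy, unless something else is named; a barrier is counted from the reactant as the data set optimised it on its own. The RGD1 data set reports no path followed from this saddle point at a DFT level; it assigned the saddle point to this reaction with a trained classifier; the energies, at B3LYP-D3/TZVP, are the set's own, and the bond orders and charges are ours, at B3LYP-D3(BJ)/def2-SVP on the set's geometries. The data set lists this step in the opposite direction: the side told here as the reactant is the one that it lists as the product, and the barrier told here is counted from the data set's own energies of the saddle point and of that side.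

For the shift of C2 the calculation gives a barrier in electronic energy at B3LYP-D3/TZVP in the gas phase (above the reactant as the data set optimised it on its own) that comes to 43.7 kcal/mol. On the height of the barrier: the blind forecast of 37.0 kcal/mol for the barrier in electronic energy at B3LYP-D3/TZVP in the gas phase (above the reactant as the data set optimised it on its own) came out 6.7 kcal/mol too low. For the two sides compared, the calculation gives a reaction energy of -24.2 kcal/mol in electronic energy at B3LYP-D3/TZVP in the gas phase (between the molecules of the two sides, each as the data set optimised it on its own). For the way back, the calculation gives a 67.9 kcal/mol reverse barrier in electronic energy at B3LYP-D3/TZVP in the gas phase (above the product as the data set optimised it on its own).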